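`CC(=O)O[C:2]1=[C:1](C)[CH2:3][O:5][C:9](=O)[CH2:8]1>>CC(=O)O[C:2]([C:1](C)=[CH2:3])=[CH2:8].O=[C:9]=[O:5]`

`C[C:1]1=[C:2](F)[CH2:8][C:9](=O)[O:5][CH2:3]1>>C[C:1]([C:2](F)=[CH2:8])=[CH2:3].O=[C:9]=[O:5]`

Each of the two reactions drawn here, read from left to right, is a retro-hetero-Diels-Alder loss of carbon dioxide from a 3,6-dihydro-2-pyranone to a diene.

What stays the same: the acetoxy member and the fluoro member each start from a six-membered ring with one ring oxygen. Going round it, C1 carries a methyl group and is double-bonded to C2, C2 is joined to the methylene carbon C8, C8 to the carbonyl carbon C9, C9 to the ring oxygen O5, O5 to the methylene carbon C3, and C3 back to C1. Two bonds break, C8-C9 and C3-O5. No atoms that were apart end up bonded. The ring comes apart at those two places into two molecules. C8-C2 rises to a double bond, C1-C3 rises to a double bond, and C2-C1 drops to a single bond. O5-C9 rises to a double bond, and C9 leaves with both its oxygens as carbon dioxide, the product common to both members. The other product is a diene with the chain C3, C1, C2, C8, still carrying the methyl group on C1. The one change is the group on C2: an acetoxy group, bound through its ester oxygen, in the acetoxy member, and a fluorine atom in the fluoro member. C2 keeps all its neighbours. The group therefore sits on an atom that loses no partner, right next to C8, which loses C9.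

A barrier means, for both members, the height above the reactant at its lowest located minimum; a gap is called only where it is larger than 1.0 kcal/mol; electronic energy and the gas phase apply to every barrier here; no structure is optimised anew for either level: the geometries are those of B3LYP-D3(BJ)/def2-SVP.

The acetoxy member's barrier stands at 39.4 kcal/mol and the fluoro member's at 38.5 kcal/mol at B3LYP-D3(BJ)/def2-SVP; with 0.9 kcal/mol between the two, the barriers are too close to call.

At ωB97M-V/def2-TZVP, the acetoxy member has a barrier of 44.5 kcal/mol and the fluoro member one of 43.4 kcal/mol; between the two lies a gap of 1.1 kcal/mol, the fluoro member being the lower.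

Going from B3LYP-D3(BJ)/def2-SVP to ωB97M-V/def2-TZVP, the barrier of the acetoxy member moves by +5.1 kcal/mol, that of the fluoro member by +4.9 kcal/mol; with its sign, as the fluoro member's barrier less the acetoxy member's, the gap reads -0.9 kcal/mol and then -1.1 kcal/mol: a move of 0.2 kcal/mol.

Among 388 counted pairs that 307 reactions of the class form, barriers move by 5.7 kcal/mol in the median, gaps by 0.6 kcal/mol, each taken without its sign; in eight of ten pairs the gap moves by 1.3 kcal/mol at most; taken over the 268 pairs whose gap is called at B3LYP-D3(BJ)/def2-SVP: the same order at ωB97M-V/def2-TZVP in 227, the other order in none, too close to call in 41; this pair is one of those counted.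

With a further pair of the class in view, the gap at B3LYP-D3(BJ)/def2-SVP carries over to ωB97M-V/def2-TZVP as it is, within 1.3 kcal/mol in eight cases of ten; a barrier by itself moves by 5.7 kcal/mol in the median, at least twice as far as a gap (0.6 kcal/mol); the 1.3 kcal/mol comes from the spread of the gaps' moves and says nothing of the error of either level.

The gap of this pair moves by 0.2 kcal/mol, which lies within the 1.3 kcal/mol that covers eight cases of ten; too close to call at B3LYP-D3(BJ)/def2-SVP, the pair's order is called at ωB97M-V/def2-TZVP: the fluoro member has the lower barrier.

How often such an estimate holds was counted on some computed cases of the class; for further cases it may hold less often.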